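`Fc1ccc(-[c:7]2[cH:5]cc[c:3]([O:1][CH2:6][CH:2]=[CH2:9])[cH:8]2)cc1`

Notes for later, starting from the drawing. O1 sits on ring carbon C3 and carries the allyl chain C6, C2, C9, with C6 the methylene end bound to O1 and C9 the terminal alkene carbon. Next to C3 is C8, which bears a hydrogen and lies between C3 and C7. C7 carries the fluorophenyl group, and its other ring neighbour is C5.

The step as drawn: `Fc1ccc(-[c:7]2[cH:5]cc[c:3]([O:1][CH2:6][CH:2]=[CH2:9])[cH:8]2)cc1>>Fc1ccc([C:7]2=[CH:5]C=C[C:3](=[O:1])[C@@H:8]2[CH2:9][CH:2]=[CH2:6])cc1`.

The step drawn here, read from left to right, is a Claisen-type [3,3]-sigmatropic rearrangement of an allyl vinyl or allyl aryl ether, sulfide or amine.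

Reading across the arrow, C8-C9 forms and O1-C6 breaks. C3-O1 rises to a double bond. C6-C2 rises to a double bond. C2-C9 drops to a single bond. C8-C3 drops to a single bond, and so does C7-C8, while C5-C7 rises to a double bond. At the saddle point the six atoms O1, C3, C8, C9, C2 and C6 form a ring in the chair shape, and C5-C7 lies outside that ring.

From the structures alone, bringing C9 onto the flanked carbon C8 should cost something, since the allyl end would have to pass near the pendant aryl ring. The forecaster judged that this ring could twist and relieve part of that cost. The forecaster thought the fluorine too distant to change the electronics at the reacting atoms. A neutral pericyclic shift should see no strong polar acceleration.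

For the far end of the step, the forecaster reasoned that the product gives up the stabilisation of the aromatic ring in exchange for a strong carbonyl and a carbon-carbon bond that it mistakenly took to be stronger than the oxygen-allyl bond, though the new bond is if anything the weaker. It expected the new C5-C7 double bond to recover some stabilisation through conjugation with the fluorophenyl group. The forecaster concluded that the dienone would lie above the reactant.

How high is the climb to that chair saddle point? What follows is electronic energy at ωB97M-V/def2-TZVP on geometries from B3LYP-D3(BJ)/def2-SVP in the gas phase wherever nothing else is named, with each barrier counted from the reactant at its lowest located minimum. The calculation arrives at a barrier in electronic energy above the reactant at its lowest located minimum at ωB97M-V/def2-TZVP//B3LYP-D3(BJ)/def2-SVP in the gas phase that comes to 39.3 kcal/mol. The blind forecast of 33.0 kcal/mol for the barrier in electronic energy above the reactant at its lowest located minimum at ωB97M-V/def2-TZVP//B3LYP-D3(BJ)/def2-SVP in the gas phase came out 6.3 kcal/mol too low.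

Now keep the geometries and change the method. The barrier in electronic energy above the reactant at its lowest located minimum in the gas phase, always with the saddle point and the minima on both sides as optimised at B3LYP-D3(BJ)/def2-SVP, comes to 33.4 kcal/mol at B3LYP-D3(BJ)/def2-SVP, 35.5 kcal/mol at B3LYP/6-31G(d), 39.1 kcal/mol at M06-2X/6-311+G(d,p), 34.7 kcal/mol at PBE0-D3(BJ)/def2-TZVP and 39.3 kcal/mol at ωB97M-V/def2-TZVP. Taking the shifts one at a time, in electronic energy in the gas phase, the change from B3LYP-D3(BJ)/def2-SVP to B3LYP/6-31G(d)//B3LYP-D3(BJ)/def2-SVP raises the barrier, counted from the reactant at its lowest located minimum, by 2.1 kcal/mol. Next in line, in electronic energy in the gas phase, the change from B3LYP-D3(BJ)/def2-SVP to M06-2X/6-311+G(d,p)//B3LYP-D3(BJ)/def2-SVP raises the barrier, counted from the reactant at its lowest located minimum, by 5.7 kcal/mol. The third shift: in electronic energy in the gas phase, the change from B3LYP-D3(BJ)/def2-SVP to PBE0-D3(BJ)/def2-TZVP//B3LYP-D3(BJ)/def2-SVP raises the barrier, counted from the reactant at its lowest located minimum, by 1.3 kcal/mol.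

Continuum media come last, four models in all. Going from the gas phase to a conductor-like polarizable continuum model of acetonitrile at B3LYP-D3(BJ)/def2-SVP, in electronic energy, lowers the barrier, counted from the reactant at its lowest located minimum, by 1.6 kcal/mol. For the second model, going from the gas phase to the SMD (solvation model based on density) continuum model of acetonitrile at B3LYP-D3(BJ)/def2-SVP, in electronic energy, moves the barrier, counted from the reactant at its lowest located minimum, by 0.9 kcal/mol, which counts as about the same. With the third, going from the gas phase to a conductor-like polarizable continuum model of toluene at B3LYP-D3(BJ)/def2-SVP, in electronic energy, moves the barrier, counted from the reactant at its lowest located minimum, by 0.9 kcal/mol, which counts as about the same. And for the fourth, going from the gas phase to the SMD (solvation model based on density) continuum model of toluene at B3LYP-D3(BJ)/def2-SVP, in electronic energy, moves the barrier, counted from the reactant at its lowest located minimum, by 0.4 kcal/mol, which counts as about the same.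

That leaves where the step leads. The path closes with a 9.8 kcal/mol reaction energy in electronic energy between the minima at the two ends of the path at ωB97M-V/def2-TZVP//B3LYP-D3(BJ)/def2-SVP in the gas phase. Its companion is a 10.2 kcal/mol reaction energy in electronic energy between the minima at the two ends of the path at B3LYP-D3(BJ)/def2-SVP in the gas phase. The third figure is an 8.1 kcal/mol reaction energy in electronic energy between the separate, relaxed molecules of the two sides at ωB97M-V/def2-TZVP//B3LYP-D3(BJ)/def2-SVP in the gas phase. The blind forecast of 5.0 kcal/mol for the reaction energy in electronic energy between the separate, relaxed molecules of the two sides at ωB97M-V/def2-TZVP//B3LYP-D3(BJ)/def2-SVP in the gas phase came out 3.1 kcal/mol too low.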